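The first thing the forecaster asked of the two structures was what would have to move. The reaction is drawn as `FC(F)(F)/C=C(Cl)/[CH:4]=[CH:8]\[CH:2]=[CH:9]/[CH3:5]>>FC(F)(F)/C=C(\Cl)[CH2:4]/[CH:8]=[CH:2]\[CH:9]=[CH2:5]`. As drawn, from left to right, this step is a [1,5]-sigmatropic hydrogen shift.

What can be read off the drawing? H5 sits on C5, a methyl carbon, on the left and on C4 on the right, so H5-C5 breaks and H5-C4 forms. Between those two carbons runs the chain C5, C9, C2, C8, C4. In the drawing C5-C9 and C2-C8 rise to double bonds, while C9-C2 and C8-C4 drop to single bonds. C4 is bonded to the carbon that bears the chlorine, and that carbon is double-bonded to the carbon next to the trifluoromethyl group.

The forecaster reasoned that the left side held one conjugated chain running from the methyl end through to the trifluoromethyl alkene. It expected C4 to become a saturated carbon on the right, with that conjugation broken and a terminal methylene in place of an internal alkene. The forecaster concluded that the product would lie uphill of the reactant. An uphill shift of this kind should have a transition state shifted toward the product, so the forecaster expected a late one. It also expected the barrier to stand above that of the same shift in an unsubstituted chain. The forecaster inferred that H5-C4 would already be the shorter of the two bonds to H5 at the transition state.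

What has to be settled now is what lies between the two sides. The calculation locates a transition state with a single imaginary frequency of 1564i cm-1, and along the path the bonds change in one stage. Where does the hydrogen stand at that point? For the bond that is being given up, the optimised structure has H5-C5 measuring 1.10 Å at the reactant end of the path and H5-C5 measuring 1.43 Å at the transition state. The forecast of 1.46 Å for H5-C5 is 0.03 Å longer than the calculated value and counts as a hit. On the receiving side, the computed geometry has H5-C4 measuring 1.10 Å at the product end of the path and H5-C4 measuring 1.46 Å at the transition state. The forecast of 1.38 Å for H5-C4 is 0.08 Å shorter than the calculated value and counts as a hit.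

Distances alone leave the cost open. What does the shift demand in energy? Energies are given in electronic energy at ωB97X-D/def2-SVP//B3LYP-D3(BJ)/def2-SVP in the gas phase, unless something else is named, and a barrier is counted from the reactant at its lowest located minimum. Between the two sides the calculation has a reaction energy of 3.1 kcal/mol in electronic energy between the separate, relaxed molecules of the two sides at ωB97X-D/def2-SVP//B3LYP-D3(BJ)/def2-SVP in the gas phase. The climb itself comes out as a barrier in electronic energy above the reactant at its lowest located minimum at ωB97X-D/def2-SVP//B3LYP-D3(BJ)/def2-SVP in the gas phase that comes to 37.5 kcal/mol. The blind forecast of 42.0 kcal/mol for the barrier in electronic energy above the reactant at its lowest located minimum at ωB97X-D/def2-SVP//B3LYP-D3(BJ)/def2-SVP in the gas phase lies 4.5 kcal/mol over the calculated value.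

What happens to the electrons on the way up? Charges are IAO charges and bond orders are Wiberg bond orders in the IAO basis, at B3LYP-D3(BJ)/def2-SVP. For the migrating hydrogen the calculation sets 0.14 e on H5 at the reactant end of the path beside 0.15 e on H5 at the transition state. The carbon it leaves has -0.39 e on C5 at the reactant end of the path and -0.34 e on C5 at the transition state. The carbon it reaches has -0.16 e on C4 at the reactant end of the path and -0.22 e on C4 at the transition state.

And the bonds themselves? The two bonds to hydrogen show a bond order of 0.43 for H5-C4 and a bond order of 0.46 for H5-C5. The chain bonds drawn double on the right show a bond order of 1.43 for C5-C9 and a bond order of 1.53 for C2-C8. The two drawn double on the left show a bond order of 1.39 for C9-C2 and a bond order of 1.29 for C8-C4.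

How far have the two bonds to hydrogen come? H5-C4 stands at 47% of its change in bond order, and H5-C5 stands at 52% of its change in bond order. On average the two forming and breaking bonds stand at 49% of their change in bond order. The structure has a synchronicity of 0.95 at the transition state, and H5-C5 and H5-C4 are about equally far along at the transition state. In the motion across the saddle point, of the stretching of the two forming and breaking bonds in the imaginary mode, H5-C4 makes up 51%, and of the stretching of the two forming and breaking bonds in the imaginary mode, H5-C5 makes up 49%.

Which way, then, does the transition state lean? The blind forecast that the transition state would be late does not hold: the transition state is central.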